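Of the bonds to be made and broken in `CC(C)=[C:4]1[O:1][C:9](=O)[C@@H:8]1c1ncco1>>CC(C)=[C:4]=[CH:8]c1ncco1.O=[C:9]=[O:1]`, the drawing marks two, C8-C9 and O1-C4, and both break. The step drawn here, read from left to right, is a loss of carbon dioxide from a 4-alkylidene beta-lactone to an allene. The reactant holds a four-membered ring of C4, O1, C9 and C8, in that sequence: O1 is the ring oxygen, bonded to C4 and C9, and C8 closes the ring between C9 and C4. C9 is the carbonyl carbon of the lactone, with a double bond to an oxygen outside the ring beside its ring bonds to O1 and C8. C4 carries no hydrogen; outside the ring it is double-bonded to a carbon that bears two methyl groups. C8 is the stereocentre of the molecule and bears a hydrogen and an oxazole ring, attached through the oxazole carbon bonded to both its nitrogen and its oxygen. The two breaking bonds share no atom, and the four-membered ring parts into two fragments, O1 with C9 and C4 with C8. C8-C4 rises to a double bond, and C4 is now the central carbon of the allene, with a double bond on each side. C9-O1 rises to a double bond, and C9 is the carbon of carbon dioxide.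

One level throughout, B3LYP-D3(BJ)/def2-SVP, geometries and harmonic frequencies included; 298.15 K, an ideal gas at 1 atm; in this class one molecule passes through the saddle point; each barrier is taken from the reactant at its lowest located minimum. To reach a free energy of activation the electronic barrier is corrected for zero-point energy, for thermal enthalpy and, through minus the temperature times its change, for entropy. In electronic energy the barrier is 43.3 kcal/mol, in free energy 39.5 kcal/mol: this step's correction comes to -3.8 kcal/mol. The entropy term alone comes to -1.5 kcal/mol: a single molecule keeps its translation and nearly all its rotation on the way to the saddle point. 60 steps of the class are counted: their median correction is -3.9 kcal/mol, and four of five run from -4.5 kcal/mol to -3.1 kcal/mol; this step's correction lies inside that range. With 3.9 kcal/mol taken off, the electronic barrier met the barrier in free energy within 0.8 kcal/mol in at least four of five counted steps; the same serves for a further step of the class. Applied here the rule yields 39.4 kcal/mol, the calculation 39.5 kcal/mol; that leaves 0.1 kcal/mol, which is inside the margin.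

How often such an estimate holds was counted on some computed cases of the class; for further cases it may hold less often.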